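The drawing comes first: `FC(F)(F)c1ccc([C:5]([CH2:1][CH2:9][CH:6]=[CH2:3])=[CH2:4])cc1>>FC(F)(F)c1ccc([C:5](=[CH2:1])[CH2:4][CH2:3][CH:6]=[CH2:9])cc1`.

The forecaster pictured six atoms in one array. It reasoned that C4, C5, C1, C9, C6 and C3 would act as a single unit.

I check that against the drawing, left side to begin with. C5 bears the ring with the trifluoromethyl group. C5 is double-bonded to C4 and single-bonded to C1. C1 is bonded to C9, C9 to C6, and C6 is double-bonded to C3. Now the right side. C5 still bears its ring and is double-bonded to C1. C5 is single-bonded to C4, C4 to C3, C3 to C6, and C6 is double-bonded to C9.

So I can name the changes. C9-C1 breaks. C3-C4 forms. C5-C4 drops to a single bond. C3-C6 drops to a single bond. C1-C5 rises to a double bond. C6-C9 rises to a double bond. That settles the bookkeeping.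

As drawn, from left to right, this step is a Cope rearrangement.

The molecules on the two sides of this step are the same, though atoms have changed places: the step is degenerate.

Now I follow the forecaster's line. The forecaster reasoned that the saddle point must sit midway between the two ends. It reasoned that symmetry would make C3-C4 and C9-C1 equal in length. The forecaster concluded that the transition state would be central.

The forecaster thought the partial bonds of a boat would be slightly longer than those of a chair. From that it guessed one shared length for the two partial bonds.

The barrier needed more thought. The forecaster assumed that C5 and C6 would take on some radical character at the saddle point. It argued that a conjugating ring on C5 should stabilise the transition state. It expected the electron-poor ring to help a little more than a plain ring would. The forecaster pictured the two allyl halves of the boat as eclipsed. It expected C5 and C6 to come close in a repulsive face-to-face orientation. It expected a boat barrier above a chair barrier. It also expected that barrier to stay somewhat below the unsubstituted boat. From these opposing effects it guessed one value for the free-energy barrier.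

I turn to the calculation and start with the shape of the path. The path has a single stage.

Take the new bond. For it I read a C3-C4 distance of 1.55 Å at the product end of the path and a C3-C4 distance of 2.17 Å at the transition state.

The forecast of 2.15 Å for C3-C4 proved 0.02 Å too short, which counts as a hit.

The bond that breaks comes next. It spans a C9-C1 distance of 1.54 Å at the reactant end of the path and a C9-C1 distance of 2.16 Å at the transition state.

The forecast of 2.15 Å for C9-C1 proved 0.01 Å too short, which counts as a hit.

I set the two side by side. C3-C4 at the transition state, 2.17 Å, and C9-C1, 2.16 Å, are about the same.

Distances are settled, so I move to the electrons. The charges are IAO charges and the bond orders are of Wiberg's kind, in the IAO basis, at B3LYP-D3(BJ)/def2-SVP.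

The two partial bonds carry a C3-C4 bond order of 0.43 at the transition state and a C9-C1 bond order of 0.44. For the pair drawn double on the left, I find a C3-C6 bond order of 1.46 and a C5-C4 bond order of 1.41. For the pair drawn double on the right, I find a C6-C9 bond order of 1.45 and a C1-C5 bond order of 1.40.

The four end carbons deserve a check too. One of them has a charge of -0.30 e on C3 at the reactant end of the path and a charge of -0.27 e on C3 at the transition state. Its partner across the new bond has a charge of -0.29 e on C4 at the reactant end of the path and a charge of -0.27 e on C4 at the transition state. Across the old bond I find a charge of -0.23 e on C9 at the reactant end of the path and a charge of -0.26 e on C9 at the transition state. The other end of that bond has a charge of -0.23 e on C1 at the reactant end of the path and a charge of -0.26 e on C1 at the transition state.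

Now the progress of each bond. C3-C4 has covered 44% of the way to its product bond order. C9-C1 has covered 55% of the way to its product bond order. The two forming and breaking bonds have made 50% of their change in bond order on average. The same saddle point has a synchronicity of 0.88 at the transition state.

The blind forecast that the transition state would be central holds: the saddle point is central.

Only the energy remains. Energies are given in free energy (harmonic, 1 M) at ωB97M-V/def2-TZVP//B3LYP-D3(BJ)/def2-SVP in the gas phase and a barrier is counted from the reactant at its lowest located minimum, unless something else is named. This step's numbers are for its boat transition state.

Across the whole step I have a reaction energy of 0.0 kcal/mol at ωB97M-V/def2-TZVP//B3LYP-D3(BJ)/def2-SVP in the gas phase, in free energy (harmonic, 1 M), between the reactant and the product, each at its lowest located minimum.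

Next, a continuum around the molecule. Going from the gas phase to the SMD (solvation model based on density) continuum model of acetonitrile at B3LYP-D3(BJ)/def2-SVP, in electronic energy, moves the barrier, counted from the reactant at its lowest located minimum, by 0.2 kcal/mol: the two values count as about the same. Going from the gas phase to the SMD (solvation model based on density) continuum model of toluene at B3LYP-D3(BJ)/def2-SVP, in electronic energy, moves the barrier, counted from the reactant at its lowest located minimum, by 0.1 kcal/mol: the two values count as about the same.

Now the barrier itself. Keeping the structures of the saddle point and of the minima on both sides as B3LYP-D3(BJ)/def2-SVP gave them, the barrier in free energy (harmonic, 1 M) above the reactant at its lowest located minimum in the gas phase is 38.5 kcal/mol at B3LYP-D3(BJ)/def2-SVP, 40.8 kcal/mol at PBE0-D3(BJ)/def2-SVP, 39.8 kcal/mol at PBE0-D3(BJ)/def2-TZVP, 45.2 kcal/mol at ωB97X-D/6-311+G(d,p) and 44.9 kcal/mol at ωB97M-V/def2-TZVP.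

The blind forecast of 40.0 kcal/mol for the barrier in free energy (harmonic, 1 M) above the reactant at its lowest located minimum at ωB97M-V/def2-TZVP//B3LYP-D3(BJ)/def2-SVP in the gas phase proved 4.9 kcal/mol too low.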